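`COC(=O)c1ccc([C:9](/[CH:5]=[CH:8]\[CH:7]=[CH2:1])=[CH2:3])cc1`

As drawn, the reacting chain ends in two methylene groups, C1 on C7 and C3 on C9. C9 also carries a benzene ring with a methyl ester at its para position, so the aryl group stands next to C3. C7 bears only a hydrogen besides its chain neighbours. Between them lie C5 and C8, each with one hydrogen, and the double bond C5-C8 is drawn with the two arms on the same side. The step as drawn is `COC(=O)c1ccc([C:9](/[CH:5]=[CH:8]\[CH:7]=[CH2:1])=[CH2:3])cc1>>COC(=O)c1ccc([C:9]2=[CH:5][CH:8]=[CH:7][CH2:1][CH2:3]2)cc1`. C1-C3 is the new bond. C9-C3, C5-C8 and C1-C7 each drop to a single bond, while C5-C9 and C7-C8 each rise to a double bond. The new ring has six members and holds two double bonds.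

The step drawn here, read from left to right, is a 6 pi electrocyclic ring closure.

From these structures the forecaster pictured a concerted closure of three conjugated double bonds. The forecaster reasoned that the drawn geometry at C5-C8 would let the two ends meet with no isomerization. The cost was expected to come from bringing six atoms into a compact loop with conjugation partly lost. The forecaster argued that an aryl group on the internal C9 would neither block nor assist the new bond. The ester should make that group mildly withdrawing and leave the barrier close to that of the bare triene. The forecaster judged that a new sigma bond in a six-membered ring would more than repay the lost pi unit. The aryl ring was expected to stay conjugated with the remaining diene, and the step should be clearly downhill.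

What follows is electronic energy at ωB97M-V/def2-TZVP on geometries from B3LYP-D3(BJ)/def2-SVP in the gas phase, with each barrier counted from the reactant at its lowest located minimum, wherever nothing else is named. The closure has a barrier of 27.1 kcal/mol in electronic energy above the reactant at its lowest located minimum at ωB97M-V/def2-TZVP//B3LYP-D3(BJ)/def2-SVP in the gas phase. The blind forecast of 31.0 kcal/mol for the barrier in electronic energy above the reactant at its lowest located minimum at ωB97M-V/def2-TZVP//B3LYP-D3(BJ)/def2-SVP in the gas phase came out 3.9 kcal/mol too high.

Zero-point energy is the vibrational energy that a molecule keeps even in its lowest vibrational state. Its inclusion gives a barrier of 27.1 kcal/mol in electronic energy with zero-point energy above the reactant at its lowest located minimum at ωB97M-V/def2-TZVP//B3LYP-D3(BJ)/def2-SVP in the gas phase. Enthalpy gives a barrier of 26.4 kcal/mol in enthalpy above the reactant at its lowest located minimum at ωB97M-V/def2-TZVP//B3LYP-D3(BJ)/def2-SVP in the gas phase. The next kind of energy brings a barrier of 28.0 kcal/mol in free energy (harmonic, 1 atm) above the reactant at its lowest located minimum at ωB97M-V/def2-TZVP//B3LYP-D3(BJ)/def2-SVP in the gas phase. The Grimme treatment of the low modes brings a barrier of 27.8 kcal/mol in free energy (low modes after Grimme, 1 atm) above the reactant at its lowest located minimum at ωB97M-V/def2-TZVP//B3LYP-D3(BJ)/def2-SVP in the gas phase. A change of standard state gives a barrier of 28.0 kcal/mol in free energy (harmonic, 1 M) above the reactant at its lowest located minimum at ωB97M-V/def2-TZVP//B3LYP-D3(BJ)/def2-SVP in the gas phase. The same change with the Grimme treatment gives a barrier of 27.8 kcal/mol in free energy (low modes after Grimme, 1 M) above the reactant at its lowest located minimum at ωB97M-V/def2-TZVP//B3LYP-D3(BJ)/def2-SVP in the gas phase.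

The path ends with a reaction energy that comes to -26.7 kcal/mol in electronic energy between the minima at the two ends of the path at ωB97M-V/def2-TZVP//B3LYP-D3(BJ)/def2-SVP in the gas phase. The geometry method gives a reaction energy that comes to -27.2 kcal/mol in electronic energy between the minima at the two ends of the path at B3LYP-D3(BJ)/def2-SVP in the gas phase. The closure has a reaction energy that comes to -22.8 kcal/mol in electronic energy between the reactant and the product, each at its lowest located minimum at ωB97M-V/def2-TZVP//B3LYP-D3(BJ)/def2-SVP in the gas phase. The blind forecast of -17.0 kcal/mol for the reaction energy in electronic energy between the reactant and the product, each at its lowest located minimum at ωB97M-V/def2-TZVP//B3LYP-D3(BJ)/def2-SVP in the gas phase came out 5.8 kcal/mol too high.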